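`COC(=O)C[C:9]#[N+:4][S-:8].C[C:6]#[C:2]C(F)(F)F>>COC(=O)C[c:9]1[n:4][s:8][c:2](C(F)(F)F)[c:6]1C`

`Fc1ccccc1[C:9]#[N+:4][S-:8].C[C:6]#[C:2]C(F)(F)F>>C[c:6]1[c:9](-c2ccccc2F)[n:4][s:8][c:2]1C(F)(F)F`

As drawn, from left to right, either reaction is a 1,3-dipolar cycloaddition of a nitrile sulfide to an alkyne.

Both reactions use the same alkyne, with a methyl group on C6 and a trifluoromethyl group on C2. Both also use the same reacting chain of the nitrile sulfide: C9 joined to N4 by a triple bond and N4 joined to S8, with the positive charge drawn on N4 and the negative charge on S8. Two bonds form in each reaction: C9-C6 and S8-C2. No atom leaves either molecule. C9-N4 and C6-C2 are drawn as triple bonds in the reactants and as ring bonds in the products. The one change is the group on C9, an atom that gains a bond. In the (methoxycarbonyl)methyl member, C9 carries a methylene carbon, and that carbon carries a methyl ester. In the 2-fluorophenyl member, C9 carries a benzene ring, with a fluorine on the ring carbon next to the one attached to C9. Each product is an isothiazole, a five-membered ring of one nitrogen, one sulfur and three carbons. In both products the ring runs C9, N4, S8, C2, C6, with the methyl group on C6, the trifluoromethyl group on C2 and the varied group on C9.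

Every barrier below is computed at B3LYP-D3(BJ)/def2-SVP in the gas phase; one set of geometries, from B3LYP-D3(BJ)/def2-SVP, serves both kinds of energy, and the harmonic frequencies come from there too; at 1.0 kcal/mol or less a gap counts as too close to call; the zero of both barriers is the separated molecules; a free energy here means 298.15 K and an ideal gas at 1 atm for every molecule; from two separated molecules a barrier in free energy also counts the free motion that is lost when the two move as one at the saddle point, which the electronic energy leaves out.

For the (methoxycarbonyl)methyl member the barrier in electronic energy is 6.0 kcal/mol, for the 2-fluorophenyl member it is 7.2 kcal/mol, a gap of 1.2 kcal/mol with the (methoxycarbonyl)methyl member as the lower.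

In free energy one finds a barrier of 20.6 kcal/mol for the (methoxycarbonyl)methyl member and of 20.0 kcal/mol for the 2-fluorophenyl member; the gap, 0.6 kcal/mol, is too close to call.

The change from electronic energy to free energy moves the (methoxycarbonyl)methyl member's barrier by +14.6 kcal/mol and the 2-fluorophenyl member's by +12.8 kcal/mol: the gap (the 2-fluorophenyl member's barrier less the (methoxycarbonyl)methyl member's) goes from +1.2 kcal/mol to -0.6 kcal/mol and so moves by 1.8 kcal/mol.

Over 343 counted pairs, made of 273 reactions of this class, by size, the median move is 11.8 kcal/mol for a barrier and 0.4 kcal/mol for a gap, and eight gaps of ten move by 1.0 kcal/mol or less; of the 116 pairs whose gap is called in electronic energy, the order in free energy is the same in 84, the reverse in none and too close to call in 32; the count takes in this pair too.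

Should a further pair of this class come up, the estimate of the gap in free energy is the gap in electronic energy, to within 1.0 kcal/mol in eight cases of ten; a single barrier is another matter: its median move, 11.8 kcal/mol, is at least twice the gap's, 0.4 kcal/mol; how true the harmonic treatment is lies outside these numbers.

Worked on this pair: a move of 1.8 kcal/mol, beyond the allowance of 1.0 kcal/mol; the pair's order, called in electronic energy, comes too close to call in free energy.

How often such an estimate holds was counted on some computed cases of the class; for further cases it may hold less often.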